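In the reactant `C[C:3](C)([CH3:4])[NH:8][C:2]#[C:5]N` a tert-butyl group hangs on the nitrogen N8. Its quaternary carbon C3 bears three methyl groups, and one of them is C4. N8 also carries one hydrogen and is bonded to C2, one end of a carbon-carbon triple bond. The other end, C5, carries a primary amino group. In the product `[CH3:4][C:5](=[NH2+])/[C-:2]=[NH+:8]\[C-:3](C)C` the methyl carbon C4 sits on C5, and C3 keeps two methyl groups. As drawn, C3 and C2 carry formal negative charges, while N8 and the terminal nitrogen carry formal positive charges. The labelled reaction is `C[C:3](C)([NH:8][C:2]#[C:5]N)[CH3:4]>>C[C-:3](C)/[NH+:8]=[C-:2]\[C:5](=[NH2+])[CH3:4]`. The bond C3-C4 breaks and the bond C4-C5 forms. As drawn, C2-N8 and the bond from C5 to the terminal nitrogen rise to double bonds, and C2-C5 drops to a single bond. The chain from C3 over N8 and C2 to C5 links the carbon that gives up the methyl group to the carbon that receives it.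

From the structures alone, the forecaster reasoned that a saturated methyl group would bridge two carbons so far apart only in a badly bent arrangement. It reasoned that the product, with its separated charges and two carbanion centres, would find no stabilisation in anything the neutral reactant offers. The step should therefore cost much energy, and the barrier was expected to be very high. The forecaster concluded that the transition state would look like the product and would lie late. On the sequence, the forecaster argued that the alkyne carbon would accept the methyl group only once the departing bond was already weakened, so the bond to C3 should change ahead of the bond to C5. The forecaster pictured a methyl group that would never detach completely, so the motion should be a single stage with one transition state.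

Two conventions apply along the path: the level is B3LYP-D3(BJ)/def2-SVP in the gas phase and the energies are given in electronic energy, unless something else is named; a barrier is counted from the minimum at the reactant end of the path, and the bond orders are of Wiberg's kind, in the IAO basis. Where does the methyl carbon stand between its two partners near the reactant end of the stretch? The calculation finds that at 24% of the stretch of the path in which the bonds change the electronic energy at B3LYP-D3(BJ)/def2-SVP in the gas phase is 57.1 kcal/mol above the minimum at the reactant end of the path, with C4-C5 at 2.40 Å (bond order 0.09), C3-C4 at 2.04 Å (0.79). The next thing to look at is the top of the profile. There the climb amounts to a barrier of 74.8 kcal/mol in electronic energy above the minimum at the reactant end of the path at B3LYP-D3(BJ)/def2-SVP in the gas phase, and single points on the same geometries give a barrier of 80.5 kcal/mol in electronic energy above the minimum at the reactant end of the path at ωB97M-V/def2-TZVP//B3LYP-D3(BJ)/def2-SVP in the gas phase. Regarding the height, the blind forecast of 68.0 kcal/mol for the barrier in electronic energy above the minimum at the reactant end of the path at B3LYP-D3(BJ)/def2-SVP in the gas phase lies 6.8 kcal/mol under the calculated value. As for the place of the summit, the transition state lies at 55% of the stretch of the path in which the bonds change. The blind forecast that the transition state would be late does not hold: judged by how far the bond changes have come, the transition state is central. On the product side the same two distances are the ones to watch: at 75% of the stretch of the path in which the bonds change the electronic energy at B3LYP-D3(BJ)/def2-SVP in the gas phase is 66.2 kcal/mol above the minimum at the reactant end of the path, with C4-C5 at 1.94 Å (bond order 0.73), C3-C4 at 2.46 Å (0.16). How do the two bond changes stand relative to each other? In the computed bond orders C3-C4 reaches half of its change at 48% of the stretch of the path in which the bonds change, and C4-C5 reaches half of its change at 59% of that stretch. On their sequence: the blind forecast that C3-C4 would change before C4-C5 along the path has the numbers leaning in its favour: they put C3-C4 ahead, though not by enough on every measure for a firm call. Concerning the form of the profile, the forecast that the path would run in one stage holds: the path runs in one stage.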